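`CC[C@:5]1(c2ccc(F)cc2)[CH2:3][C:7](=O)[O:9]1`

On the reactant side an ethyl group and a para-fluorophenyl group sit on C5, C3 is a methylene carbon, C7 is a carbonyl carbon, and O9 is the ring oxygen between C7 and C5: `CC[C@:5]1(c2ccc(F)cc2)[CH2:3][C:7](=O)[O:9]1>>CC[C:5](c1ccc(F)cc1)=[CH2:3].O=[C:7]=[O:9]`. As drawn, from left to right, this step is a loss of carbon dioxide from a beta-lactone ([2+2] cycloreversion to an alkene). The reactant `CC[C@:5]1(c2ccc(F)cc2)[CH2:3][C:7](=O)[O:9]1` is one neutral molecule, a cyclic ester built on a four-membered ring. Its single stereocentre, as drawn, is C5, the carbon that bears both substituents. The product side holds two neutral molecules: the alkene `[CH2:3]=[C:5](CC)c1ccc(F)cc1` and carbon dioxide `O=[C:7]=[O:9]`. Two bonds of the ring break, C3-C7 and C5-O9, and these two bonds share no atom. Between them they divide the ring into two fragments of two atoms each: C3 with C5, and C7 with O9. No pair of atoms that is unbonded in the reactant is joined on the product side. In the alkene C5 is no stereocentre. C3-C5 rises to a double bond, the double bond of the alkene, with C3 as its methylene end and C5 as the end that holds the ethyl and para-fluorophenyl groups. O9-C7 rises to a double bond, and C7, which already bears its carbonyl oxygen, ends as the central carbon of carbon dioxide. The class is one in which one molecule becomes two; geometries, harmonic frequencies and energies are all computed at B3LYP-D3(BJ)/def2-SVP in the gas phase; both reaction energies are differences between the separate, relaxed molecules of the two sides, product side less reactant side; each species counts as an ideal gas at 1 atm, 298.15 K. This step's reaction energy: -7.4 kcal/mol in electronic energy, -20.7 kcal/mol in free energy; the correction is -13.3 kcal/mol. One molecule ends as two, so vibration has turned into free motion: the entropy term alone comes to -11.8 kcal/mol; the rest of the correction, -1.5 kcal/mol, is zero-point energy and thermal enthalpy. Over all 8,144 computed steps in which one molecule becomes two, whatever their class, none larger than 24 non-hydrogen atoms, around a median of -15.1 kcal/mol, four in five of the corrections lie from -17.1 kcal/mol to -13.3 kcal/mol; for a similar step of a class not counted here: take 15.1 kcal/mol off its electronic reaction energy; margin 2.0 kcal/mol. The margin is too narrow for some kinds of splitting, though, which take off about 18 kcal/mol. -13.4 kcal/mol is the median correction of 172 counted steps of this one class; four in five of them lie from -14.3 kcal/mol to -13.1 kcal/mol; the step told here stands inside that range. To estimate the reaction energy in free energy of a further step of this class, take 13.4 kcal/mol off its electronic reaction energy and allow 0.9 kcal/mol, that range's farthest reach from its median; what the margin covers is the correction's spread, not the error of a reaction energy. Worked on this step, the rule by the count of molecules gives -22.5 kcal/mol; computed: -20.7 kcal/mol; 1.8 kcal/mol apart, inside the count's margin of 2.0 kcal/mol. By the class's median, -7.4 kcal/mol less 13.4 kcal/mol, the estimate for this step is -20.8 kcal/mol: a gap of 0.1 kcal/mol to the computed -20.7 kcal/mol, inside the class's margin of 0.9 kcal/mol; the nearer estimate is the class's.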